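Which bonds have to be made and broken in `F[C:5]F.CO[C:4]1=[CH:8]CCCC1=O>>CO[C@:4]12C(=O)CCC[C@H:8]1[C:5]2(F)F`, and what stands on each side of the arrow?

Two bonds have to be made, C5-C4 and C5-C8, and none has to be broken. C4-C8, double in the reactant, drops to a single bond. As drawn, from left to right, this step is an addition of a singlet carbene to an alkene (cyclopropanation).

Two molecules stand on the left. One is difluorocarbene, a lone carbon, C5, that carries two fluorine atoms and nothing else. The other is a cyclic ketone with a six-membered ring. In this ketone, C4 carries a methoxy group and is bonded to the carbonyl carbon, and C8 is its partner in the double bond. C8 carries one hydrogen and is bonded to a ring methylene group.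

One molecule stands on the right, a bicyclic ketone in which a three-membered ring shares an edge with a six-membered ring. The corners of the small ring are C4, C8 and C5, and C4-C8 is the shared edge. C5 carries the two fluorine atoms. C4 has four single bonds: to the methoxy oxygen, the carbonyl carbon, C8 and C5. C8 has four as well: to its hydrogen, the ring methylene carbon, C4 and C5.

By reaction energy is meant the difference between the separate, relaxed molecules of the two sides; the two levels differ in how the energy is computed, not in the structures: the geometries are those of B3LYP-D3(BJ)/def2-SVP; electronic energies in the gas phase are used throughout. For this step the calculation gives a reaction energy of -44.3 kcal/mol at M06-2X/def2-TZVP and of -41.7 kcal/mol at ωB97M-V/def2-TZVP: the reaction energy shifts by +2.6 kcal/mol. Within the class, over 134 counted steps, the median shift is +2.9 kcal/mol and eight of ten fall between +2.3 kcal/mol and +3.4 kcal/mol; this step is among those counted and lies inside that span. On a further step of the class, the class's rule gives that step's reaction energy at ωB97M-V/def2-TZVP as the one at M06-2X/def2-TZVP plus 2.9 kcal/mol, allowing 0.6 kcal/mol, that span's farthest reach from its median; the margin is on the shift between the two levels alone, not on how accurate either level is. On this step: -44.3 kcal/mol plus 2.9 kcal/mol gives -41.4 kcal/mol; the calculation at ωB97M-V/def2-TZVP has -41.7 kcal/mol; the two values lie 0.3 kcal/mol apart, inside the margin.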